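`COC[C:9]1=[CH:2][C:8](=O)[C@@H:7]1C#N`

Look at what hangs on the ring carbons. C7 carries a cyano group and one hydrogen, C9 carries a methoxymethyl group, C8 is the carbonyl carbon, and C2 carries one hydrogen. The step as drawn is `COC[C:9]1=[CH:2][C:8](=O)[C@@H:7]1C#N>>COC/[C:9]([CH:2]=[C:8]=O)=[CH:7]/C#N`. On the left stands a cyclobutenone: a four-membered ring that runs from C9 to C2, on to C8, on to C7 and back to C9, with a double bond between C9 and C2. So C7 is the one saturated ring carbon, and it is the stereocentre of the reactant. The single bond between C8 and C7 joins the carbonyl carbon to the carbon that bears the cyano group.

On the right the ring is gone. C8-C7 breaks, and the ring opens. C8-C2 rises to a double bond, so C8 stands between two double bonds, one to oxygen and one to C2: a ketene. C9-C7 rises to a double bond, which puts the cyano group on an alkene carbon. C2-C9 drops to a single bond, and it is the link between the ketene end and that alkene. Read along the chain, the product runs from oxygen through C8, C2, C9 and C7 to the cyano group, with the methoxymethyl group as a branch on C9. The stereocentre at C7 is gone. No hydrogen moves, neither side carries a formal charge, and both sides share one formula: one molecule rearranges, with no reagent. What remains to ask is how high the barrier to this ring opening is.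

No structure was relaxed in a solvent: each number there rests on single points at the gas-phase geometries and is set against the gas phase; energies are electronic, at B3LYP-D3(BJ)/def2-SVP, the barrier counted from the minimum at the reactant end of the path; 0.5 kcal/mol or less counts as about the same. The calculation gives this ring opening a barrier of 20.5 kcal/mol in the gas phase. Acetonitrile leaves the barrier unchanged to the tenth of a kcal/mol in the conductor-like model and raises it by 0.4 kcal/mol in SMD: both count as about the same as in the gas phase. Toluene leaves the barrier unchanged to the tenth of a kcal/mol in the conductor-like model and raises it by 0.6 kcal/mol in SMD: the first counts as about the same as in the gas phase. Between the two solvents in the conductor-like model the barrier differs by 0.0 kcal/mol, which counts as about the same. The charges are IAO charges. The labelled atoms are C2, C7, C8 and C9, the carbons of the ring as drawn in the reactant: C8-C7 breaks, C8-C2 rises to a double bond, C9-C7 rises to a double bond, and C2-C9 drops to a single bond. Signs aside, the labelled atoms bear 0.23 e more charge at the transition state than at the reactant end of the path. In every 100 steps computed alike whose labelled atoms bear over 0.10 e more charge, signs aside, at the transition state, acetonitrile in the conductor-like model lowers the barrier in 64, raises it in 16 and leaves it about the same in 20: this step belongs to the 20 with about the same barrier; in SMD acetonitrile leaves this step's barrier about the same.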